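Start with the drawing: `C[C:9](=[CH2:1])/[CH:3]=[CH:6]/C.CCOC(=O)[C:7]#[CH:4]>>CCOC(=O)[C:7]1=[CH:4][C@@H:6](C)[CH:3]=[C:9](C)[CH2:1]1`. In the left-hand molecule C1 is a bare methylene end, C9 next to it carries a methyl group, C3 carries a hydrogen, and C6 at the far end carries a second methyl group. The alkyne has the ethyl ester group on C7 and a hydrogen on C4. Two new bonds are needed, C1-C7 and C6-C4, and the product is a six-membered ring. C9-C3 rises to a double bond, while C1-C9 and C3-C6 each drop to a single bond. The triple bond C7-C4 is drawn double in the product.

As drawn, from left to right, this step is a Diels-Alder reaction with an alkyne as the dienophile.

Turning an acyl group about its bond to the alkyne carbon can give more than one saddle point, and only one of them is given here, so its barrier is not shown to be the lowest; in a check of twelve reactions of ester and ketone alkynes (b3lyp-d3bj with def2-svp, three starts each, one group turned) two or three were found, the next about as high as the lowest on ten.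

How high should the climb be from these structures alone? The forecaster reasoned that a single ester group would activate an alkyne only moderately. It thought that a terminal alkyne would be less activated than a doubly substituted one. The forecaster expected the methyl group on C9 to push electron density into the diene and to lower the barrier somewhat. The forecaster concluded that the barrier should lie under that of an unactivated pair and over those of the most activated cases. The forecaster expected the step to release more energy than an alkene partner would since the alkyne pi bond should be weak against the new single bonds.

Now for the computed values, and unless something else is named, barriers are counted from the separated molecules and given in electronic energy, in the gas phase, at ωB97M-V/def2-TZVP//B3LYP-D3(BJ)/def2-SVP. The calculation gives an 18.8 kcal/mol barrier above the separated molecules, in electronic energy at ωB97M-V/def2-TZVP//B3LYP-D3(BJ)/def2-SVP in the gas phase. The blind forecast of 20.0 kcal/mol for the barrier in electronic energy above the separated molecules at ωB97M-V/def2-TZVP//B3LYP-D3(BJ)/def2-SVP in the gas phase was 1.2 kcal/mol too high, which counts as a hit.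

That is one number for one saddle point, and the same saddle point can be quoted in other kinds of energy. With zero-point energy the calculation has a 19.6 kcal/mol barrier above the separated molecules, in electronic energy with zero-point energy at ωB97M-V/def2-TZVP//B3LYP-D3(BJ)/def2-SVP in the gas phase. The enthalpy of activation is the heat taken up in going from the starting molecules to the transition state at constant pressure. Here that kind of energy brings a 19.2 kcal/mol barrier above the separated molecules, in enthalpy at ωB97M-V/def2-TZVP//B3LYP-D3(BJ)/def2-SVP in the gas phase. Free energy is the next kind, and the computed value is a 31.9 kcal/mol barrier above the separated molecules, in free energy (harmonic, 1 atm) at ωB97M-V/def2-TZVP//B3LYP-D3(BJ)/def2-SVP in the gas phase. At B3LYP-D3(BJ)/def2-SVP in the gas phase, free energy (harmonic, 1 atm) in place of electronic energy raises the barrier, counted from the separated molecules, by 13.1 kcal/mol. With the low modes treated after Grimme the calculation has a 33.1 kcal/mol barrier above the separated molecules, in free energy (low modes after Grimme, 1 atm) at ωB97M-V/def2-TZVP//B3LYP-D3(BJ)/def2-SVP in the gas phase. Going over to the other standard state, the harmonic treatment gives a 30.0 kcal/mol barrier above the separated molecules, in free energy (harmonic, 1 M) at ωB97M-V/def2-TZVP//B3LYP-D3(BJ)/def2-SVP in the gas phase. The Grimme treatment in that standard state gives a 31.2 kcal/mol barrier above the separated molecules, in free energy (low modes after Grimme, 1 M) at ωB97M-V/def2-TZVP//B3LYP-D3(BJ)/def2-SVP in the gas phase.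

So far every barrier has started from the separated molecules. The two partners can also sit together as a complex at the reactant end of the path, and that minimum is a second place to count from. Counted from there, the computed climb is a 21.3 kcal/mol barrier above the complex of the two partners, in electronic energy at ωB97M-V/def2-TZVP//B3LYP-D3(BJ)/def2-SVP in the gas phase. The same start in free energy brings a 24.1 kcal/mol barrier above the complex of the two partners, in free energy (harmonic, 1 atm) at ωB97M-V/def2-TZVP//B3LYP-D3(BJ)/def2-SVP in the gas phase. The distance between the two zeros can also be put as one figure. Counted from the complex of the two partners the barrier in electronic energy at B3LYP-D3(BJ)/def2-SVP in the gas phase is 3.6 kcal/mol higher than counted from the separated molecules. The depth of the complex is no sharp number here: in a double-zeta basis close partners borrow each other's basis functions, and that lowers both the complex and the transition state by a few kcal/mol against the separated molecules.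

The path has a reaction energy that comes to -67.4 kcal/mol between the minima at the two ends of the path, in electronic energy at ωB97M-V/def2-TZVP//B3LYP-D3(BJ)/def2-SVP in the gas phase. The step shows a reaction energy that comes to -68.3 kcal/mol between the minima at the two ends of the path, in electronic energy at B3LYP-D3(BJ)/def2-SVP in the gas phase. The two sides have a reaction energy that comes to -69.9 kcal/mol between the separate, relaxed molecules of the two sides, in electronic energy at ωB97M-V/def2-TZVP//B3LYP-D3(BJ)/def2-SVP in the gas phase. The blind forecast of -52.0 kcal/mol for the reaction energy in electronic energy between the separate, relaxed molecules of the two sides at ωB97M-V/def2-TZVP//B3LYP-D3(BJ)/def2-SVP in the gas phase was 17.9 kcal/mol too high.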